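`C[N:6]1[C:2](N)([OH:9])[C:1]1(C)O`

The bonds to make and break carry the atom labels C1, C2, N6 and O9 in this reaction: `C[N:6]1[C:2](N)([OH:9])[C:1]1(C)O>>C/[N:6]=[C:2](/N)[C:1](C)(O)[OH:9]`. A class here gathers steps in which the same bonds change; in this step a carbon-oxygen bond forms, a carbon-nitrogen bond breaks, a carbon-oxygen bond breaks and a carbon-nitrogen single bond becomes a double bond; its fellow members are steps that start from one molecule, from two public data sets, recomputed here. The class takes in which changing bonds share an atom and leaves out all else in a structure; in size the members go up to 10 non-hydrogen atoms. The starting molecule holds a three-membered ring of C1, C2 and N6. N6 is the ring nitrogen and carries a methyl group. C2 carries an amino group and the hydroxyl group whose oxygen is O9. C1 carries a methyl group and a second hydroxyl group, one without a label. Neither ring carbon carries a hydrogen. One molecule goes in, one comes out, and no other reagent takes part. The bond to make is C1-O9, while C1-N6 and C2-O9 both break: O9 changes its carbon, from C2 to C1, and those two carbons are neighbours in the ring. C2-N6 rises to a double bond. The reacting atoms are C1, C2, N6 and O9, and at the saddle point they form a ring of four atoms. The product has no ring, and its C1 now holds two hydroxyl groups on the one carbon. Measured from the minimum at the reactant end of the path, the two barriers share one level, B3LYP-D3(BJ)/def2-SVP in the gas phase, which also gave geometries and harmonic frequencies; in this class one molecule passes through the saddle point. No vibration is ever at rest; what all of them keep at absolute zero is the zero-point energy, and its change enters the barrier. -2.5 kcal/mol: that is the correction of this step, whose barrier is 55.6 kcal/mol in electronic energy and 53.1 kcal/mol with zero-point energy. 134 steps of the class are counted: their median correction is -3.2 kcal/mol, and four of five run from -4.0 kcal/mol to -2.3 kcal/mol; this step's correction lies inside that range. An estimate for a further step of the class: its electronic barrier with 3.2 kcal/mol taken off, give or take 0.9 kcal/mol; at least four counted steps in five bear that out. The rule's answer for this step is 52.4 kcal/mol, the calculated barrier 53.1 kcal/mol; they part by 0.7 kcal/mol: inside the margin.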